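What barrier does a pyrone meeting propyne have in two kinds of calculation, and what do I allow for on a next step of this kind?

Start with the bonds to be made and broken, which carry their atom labels in the reaction as drawn: `COC(=O)[c:6]1oc(=O)[cH:2][cH:7][cH:9]1.C[C:5]#[CH:3]>>COC(=O)[C@:6]12OC(=O)[C@H:2]([CH:7]=[CH:9]1)[C:5](C)=[CH:3]2`. As drawn, from left to right, this step is a Diels-Alder reaction of a 2-pyrone with an alkyne.

Two bonds form, C2-C5 and C6-C3, and no bond breaks. Four others change their order: C2-C7 drops to a single bond, C9-C6 drops to a single bond, C7-C9 rises to a double bond, and the triple bond C5-C3 drops to a double bond.

Now take the two molecules in turn. The pyrone is a six-membered ring of five carbons and one oxygen. The ring oxygen joins C6 to the ring's carbonyl carbon, and that carbonyl carbon is bonded to C2. From C2 the ring runs on through C7 and C9 to C6. C2, C7 and C9 each carry one hydrogen, and C6 carries the methyl ester group, attached through its carbonyl carbon. In propyne, C3 is the terminal carbon with its hydrogen, and C5 carries the methyl group. The pairing as drawn joins the methyl-bearing C5 to C2 and the hydrogen-bearing C3 to the ester-bearing C6.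

The product holds a new six-membered carbon ring, made up of C2, C7, C9, C6, C3 and C5, and the oxygen and carbonyl carbon of the pyrone span it as a bridge between C6 and C2. C6 now bears the ester group, the ring oxygen, C9 and C3, and C2 bears its hydrogen, the ring's carbonyl carbon, C7 and C5.

Electronic energies in the gas phase, barriers from the separated molecules; both levels on geometries from B3LYP-D3(BJ)/def2-SVP. 19.6 kcal/mol at B3LYP-D3(BJ)/def2-SVP, 23.0 kcal/mol at ωB97M-V/def2-TZVP: this step's barrier moves by +3.4 kcal/mol between the two. That move has a median of +4.7 kcal/mol in its class (163 steps computed alike) and runs from +4.0 kcal/mol to +7.1 kcal/mol in eight of ten: this step lies under the lower end of that span. A next step of this class computed alike: its barrier at B3LYP-D3(BJ)/def2-SVP plus the class's median, give or take 2.4 kcal/mol, is what to expect at ωB97M-V/def2-TZVP: it held in eight of ten or more of these steps. On this step itself 19.6 kcal/mol with the median added gives 24.3 kcal/mol, 1.3 kcal/mol from the 23.0 kcal/mol at ωB97M-V/def2-TZVP: within that allowance; that allowance is the span's longer side: a step can lie beyond the nearer end of the span and within the allowance; without the median added the miss is 3.4 kcal/mol; this step is itself among the 163 steps counted.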